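The bonds that have to be broken in `CC[C@:3]12[CH:11]=[CH:5][C@H:1]([CH2:7][CH2:6]1)[C:8](C#N)=[C:2]2C#N>>CC[c:3]1[cH:11][cH:5][cH:1][c:8](C#N)[c:2]1C#N.[CH2:7]=[CH2:6]` are C3-C6 and C1-C7, and no bond is made between atoms that are unconnected in the reactant. As drawn, from left to right, this step is a retro-Diels-Alder loss of an alkene from a bicyclooctadiene to an arene. The reactant is a bicyclic dinitrile whose bridgehead carbons, C3 and C1, are linked by three two-carbon bridges. C3 carries an ethyl group and C1 a hydrogen. One bridge is saturated: C6 and C7 are methylene carbons, with C6 bonded to C3 and C7 to C1. The second bridge is the double bond C11-C5, with one hydrogen on each carbon, C11 attached to C3 and C5 to C1. The third is the double bond C8-C2, each of its carbons bearing a cyano group, C2 attached to C3 and C8 to C1. With C3-C6 and C1-C7 broken, the saturated bridge leaves as ethene, and C7-C6 rises to a double bond. The six remaining ring carbons form a benzene ring, in which C3-C11, C3-C2, C5-C1 and C1-C8 gain double-bond character. C3 is now a ring carbon bearing the ethyl group, and C1 a ring carbon bearing its hydrogen. Both barriers are electronic energies in the gas phase, counted from the reactant at its lowest located minimum, on geometries from B3LYP-D3(BJ)/def2-SVP. From B3LYP-D3(BJ)/def2-SVP to B3LYP-D3(BJ)/def2-TZVP this step's barrier goes from 28.3 kcal/mol to 25.7 kcal/mol: by -2.6 kcal/mol. The class's own record, 124 steps computed alike: a median move of -2.5 kcal/mol, eight of ten from -2.8 kcal/mol to -2.2 kcal/mol: this step lies inside that span. For a next step computed alike expect the barrier at B3LYP-D3(BJ)/def2-TZVP within 0.3 kcal/mol of its barrier at B3LYP-D3(BJ)/def2-SVP plus the class's median: it held in eight of ten or more of these steps. With nothing added this step's barriers at B3LYP-D3(BJ)/def2-SVP and at B3LYP-D3(BJ)/def2-TZVP lie 2.6 kcal/mol apart; the class's median added gives a sum of 25.8 kcal/mol, 0.1 kcal/mol away: within the allowance. The 124 steps counted include this step. On the same geometries the more reliable ωB97M-V/def2-TZVP gives this step a barrier of 34.6 kcal/mol.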